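The reactant is a cyclobutane ring fused to an epoxide ring, with a hydroxyl group on one ring carbon next to the fusion. The product keeps a three-membered ring of two carbons and one oxygen, drawn with a positive oxygen and a negative carbon, and carries a hydroxyethyl side chain.

`O[C@@H]1[C@@H]2[O:1][C@@H:5]2[CH2:9]1>>O[C@H]([C@@H]1[O+:1]=[C-:5]1)[CH3:9]`

In the drawing C9-C5 breaks and C5-H5 breaks, while C9-H5 forms; the cyclobutane ring opens and its methylene group ends as a methyl group.

The Wiberg bond orders (IAO basis, at B3LYP-D3(BJ)/def2-SVP) of the bonds that change, each at the reactant end of the path, at the transition state and at the product end: C9-H5 0.00, 0.13, 0.95; C5-H5 0.94, 0.79, 0.00; C9-C5 1.00, 0.69, 0.01; C5-O1 0.93, 1.11, 1.50.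

C9-C5 is the ring bond between the methylene carbon and the epoxide carbon, and C9-H5 joins that methylene carbon to the hydrogen of the epoxide carbon. In the computed bond orders, at the transition state C9-C5, which breaks, has gone through 31% of its change in bond order, the most among the bonds that form or break, and C9-H5, which forms, through 13%, the least.

The synchronicity at the transition state is 0.72: it is counted only over the bonds that form or break (C9-H5, C5-H5 and C9-C5), not over those that only change their order, and 1 would mean that all of them have gone through the same share of their change in bond order.

In e, and once more in the order reactant end of the path, transition state, product end, the named atoms bear these IAO charges, at B3LYP-D3(BJ)/def2-SVP: O1 -0.42, -0.33, -0.22; C5 0.06, -0.05, 0.03; H5 0.14, 0.20, 0.14; C9 -0.28, -0.32, -0.41.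

C5 is the epoxide carbon that is bonded to O1, to H5 and to the methylene carbon C9 in the reactant, and it is the carbon drawn with the negative formal charge in the product. The calculation finds that on the way to the transition state C5 has become more negative by 0.11 e: the largest such shift among the named atoms.

By the transition state about half of the shift in charge on the named atoms has taken place.

The Wiberg orders of an atom's own changing bonds, summed at the reactant end of the path, then at the transition state, then at the product end: C5 (C5-H5, C9-C5 and C5-O1): 2.87, 2.59, 1.51, with a value at the transition state that is neither its lowest nor its highest by as much as 0.10.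

For the passage of H5 onto the methylene carbon and the opening of the cyclobutane ring, the path shows a barrier in electronic energy above the minimum at the reactant end of the path at ωB97M-V/def2-TZVP//B3LYP-D3(BJ)/def2-SVP in the gas phase that comes to 72.4 kcal/mol.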